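In `CC(=O)[N-:3][N+:2](C)=[CH2:4].CO[C:8](C)=[CH2:9]>>CO[C@:8]1(C)[CH2:4][N:2](C)[N:3](C(C)=O)[CH2:9]1`, two bonds have to be made, C4-C8 and N3-C9, and no bond is broken outright. C4-N2 drops to a single bond, and C8-C9 drops to a single bond. The step drawn here, read from left to right, is a 1,3-dipolar cycloaddition of an azomethine imine to an alkene. The azomethine imine `[CH2:4]=[N+:2](C)[N-:3]C(C)=O` is a chain of three atoms: C4, a methylene end, is double-bonded to N2, which carries a methyl group and the formal positive charge, and N2 is bonded to N3, which carries an acetyl group and the formal negative charge. The alkene `[CH2:9]=[C:8](C)OC` has a methylene end, C9, double-bonded to C8, and C8 bears a methoxy group and a methyl group. In the product `CO[C@:8]1(C)[CH2:4][N:2](C)[N:3](C(C)=O)[CH2:9]1`, a five-membered ring holds the two nitrogens side by side. C8 is now a stereocentre, bonded to its methoxy and methyl groups and to two ring carbons; C4 and C9 are ring methylene groups; N2 and N3 carry no formal charge. Gas phase, electronic energies, barriers from the separated molecules; the geometries come from B3LYP-D3(BJ)/def2-SVP. This step's barrier reads 24.5 kcal/mol at B3LYP/def2-SVP and 14.7 kcal/mol at B3LYP-D3(BJ)/def2-SVP, a move by -9.8 kcal/mol. In its class, 97 steps computed alike, the same change comes to -9.5 kcal/mol in the median and to between -10.3 kcal/mol and -8.2 kcal/mol in eight of ten: this step lies inside that span. What to allow for on a next step of this class computed alike: 1.3 kcal/mol around the barrier at B3LYP/def2-SVP with the class's median added, as in eight of ten or more of these steps. Left as it stands, this step's 24.5 kcal/mol at B3LYP/def2-SVP lies 9.8 kcal/mol from its barrier at B3LYP-D3(BJ)/def2-SVP; adding the median gives 15.0 kcal/mol and leaves 0.3 kcal/mol: within the allowance. The 97 steps counted include this step.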